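`CCCc1cccc(-[c:3]2[n:5][s:2][c:6](=O)[o:7]2)c1>>CCCc1cccc([C:3]#[N+:5][S-:2])c1.O=[C:6]=[O:7]`

`CC(=O)c1cccc(-[c:3]2[n:5][s:2][c:6](=O)[o:7]2)c1>>CC(=O)c1cccc([C:3]#[N+:5][S-:2])c1.O=[C:6]=[O:7]`

The two reactions drawn here belong to one class: read from left to right, each is a loss of carbon dioxide from a 1,3,4-oxathiazol-2-one to a nitrile sulfide.

The reacting core is the same in the propyl member and the acetyl member: a five-membered ring of C3, N5, S2, C6 and O7, attached through C3 to a benzene ring. Within this ring, C3 is joined to N5 and to O7, N5 is joined to S2, and C6 links S2 to O7 and carries an exocyclic carbonyl oxygen. Two ring bonds break, C3-O7 and S2-C6, and the drawing shows no new bond between atoms that were unbonded in the reactant. The ring opens into two separate molecules. C6-O7 rises to a double bond. C3-N5, a double bond in the ring, is drawn as a triple bond in the product. The products are carbon dioxide, made up of C6 and its two oxygen atoms, and a nitrile sulfide, in which the benzene ring is attached to the chain C3, N5, S2, with a formal positive charge on N5 and a formal negative charge on S2. The one group that is changed is the substituent on the benzene ring: a propyl group in the propyl member and an acetyl group in the acetyl member. It stands meta to the ring carbon that bears C3. This places it further off, on an atom that is neither one of the reacting atoms nor next to one, and it is drawn unchanged on both sides of each reaction.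

A gap is called only where it is larger than 1.0 kcal/mol; the zero of both barriers is the reactant at its lowest located minimum; the level B3LYP-D3(BJ)/def2-SVP and the gas phase hold for every barrier here; no structure is optimised anew for the other kind of energy: geometries and harmonic frequencies are those of B3LYP-D3(BJ)/def2-SVP; 298.15 K and 1 atm, ideal gas, are the conditions of the free energies. In electronic energy the barrier is 33.5 kcal/mol for the propyl member and 34.7 kcal/mol for the acetyl member; the gap is 1.2 kcal/mol, and the lower barrier is the propyl member's. In free energy the calculation gives 30.0 kcal/mol for the propyl member and 31.3 kcal/mol for the acetyl member; the propyl member's is the lower by 1.3 kcal/mol. The change from electronic energy to free energy moves the propyl member's barrier by -3.5 kcal/mol and the acetyl member's by -3.4 kcal/mol; the gap between the two, counted as the acetyl member's barrier less the propyl member's, changes from +1.2 kcal/mol to +1.3 kcal/mol, by 0.1 kcal/mol. Over 189 counted pairs, made of 157 reactions of this class, the median size of a barrier's move is 3.3 kcal/mol, that of a gap's move 0.2 kcal/mol; 0.5 kcal/mol or less holds for eight of ten gaps; of the 73 pairs whose gap is called in electronic energy, the order is kept in free energy by 64, turned round by none and too close to call for 9; the count holds this pair too. As for a further pair of this class, the gap in electronic energy carries over to free energy as it is, within 0.5 kcal/mol in eight cases of ten; against a gap's 0.2 kcal/mol, a barrier's own median move is 3.3 kcal/mol: twice as much or more; these numbers are on the change of the kind of energy alone, not on how true the harmonic treatment is. For this pair the gap's move is 0.1 kcal/mol: within the 0.5 kcal/mol of eight in ten; the propyl member has the lower barrier in electronic energy and in free energy alike: the order holds.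

How often such an estimate holds was counted on some computed cases of the class; for further cases it may hold less often.

The electronic barriers are better taken from ωB97M-V/def2-TZVP, which on the same geometries gives 41.0 kcal/mol for the propyl member and 42.3 kcal/mol for the acetyl member.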